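In `c1c(Br)cc(Nc2c3ccccc3[n:5]nc2)cc1.c1c(F)ccc(c1)[CH2:2][Br:1]>>c1cc2c(cn[n+:5](c2cc1)[CH2:2]c1ccc(F)cc1)Nc1cccc(Br)c1.[Br-:1]` one bond has to be made and one has to be broken: N5-C2 forms and C2-Br1 breaks. As drawn, the step is a displacement of halide from an alkyl halide by a pyridine-type ring nitrogen. N5 is the ring nitrogen of the substrate that is bonded to the second ring nitrogen and to a ring-fusion carbon. C2 is the methylene carbon of the fluorobenzyl bromide, and it carries Br1. In the product N5 bears a formal positive charge and Br1 stands alone as bromide.

What has to be known now? How high does the saddle point lie, in which kind of energy, and above which zero? A single figure leaves the last two of these questions open until they are named. Here numbers mean gas-phase electronic energy, counted from the isolated molecules, unless noted. Both energies and geometries were produced by a neural network potential, OrbMol v2. The step as drawn then has a barrier that comes to 23.4 kcal/mol in electronic energy above the separated molecules. One initial conformer lies behind the barrier.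

Is the bare electronic figure the one to keep? What happens to it once the kind of energy changes? In free energy (Grimme's treatment of low modes, at 298 K and 1 atm), the barrier from the isolated molecules is 14.9 kcal/mol above its value in electronic energy. That gives the step a barrier that comes to 38.3 kcal/mol in free energy above the separate molecules. A sceptic asks what the phrase about low modes covers. In the treatment after Grimme, each vibration's entropy lies between that of a harmonic oscillator and that of a free rotor, and the softer the vibration, the closer to the rotor; zero-point energy and enthalpy stay harmonic.

That leaves the zero. The two partners can be counted apart, or as a pair held in one minimum on the reactant side. Which figure belongs to the pair? In electronic energy the same saddle point has a barrier that comes to 32.6 kcal/mol in electronic energy above the complex of both partners. How far apart do the two zeros lie? Counting from the complex of the two partners instead of the separated molecules adds 9.2 kcal/mol to the electronic barrier. And in free energy, on the zero of the pair? There this step has a barrier that comes to 33.4 kcal/mol in free energy above the two partners' complex. The potential imitates ωB97M-V in def2-TZVPD.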